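The bonds to make and break can be read straight off `CO[C:4](=[CH2:2])[O:5][CH2:9][C:3]#[C:1]c1cccc(Cl)c1>>CO[C:4]([CH2:2][C:1](c1cccc(Cl)c1)=[C:3]=[CH2:9])=[O:5]`: C2-C1 forms and O5-C9 breaks. On the left, C4 carries the methoxy group and O5, and it is double-bonded to the methylene end C2. O5 is joined to the methylene carbon C9, and C9 to the alkyne carbon C3. The other alkyne carbon, C1, bears the chlorophenyl ring. On the right, C2 is attached to C1, C4 is the carbonyl carbon of a methyl ester, and C1, C3 and C9 make up the allene. To get there, C4-O5 rises to a double bond, C9-C3 rises to a double bond, and C2-C4 drops to a single bond. C3-C1 goes from triple to double. The step drawn here, read from left to right, is a propargyl Claisen-type [3,3]-sigmatropic rearrangement to an allene. At the saddle point the reacting atoms form a ring of six atoms.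

The saddle point and the minima on both sides were optimised at B3LYP-D3(BJ)/def2-SVP in the gas phase. The energies at M06-2X/6-31G(d) and M06-2X/6-311+G(d,p) are single points on those same structures. As someone planning a synthesis, I want to ask three plain things. How high is the barrier for this step? How far does that number differ from level to level? And what happens to the energy of the product relative to the starting material?

For what comes next, the level is B3LYP-D3(BJ)/def2-SVP in the gas phase, the energies are given in electronic energy and a barrier is counted from the reactant at its lowest located minimum, unless something else is named.

Take the shifts before the barriers. For the first set of single points, going from B3LYP-D3(BJ)/def2-SVP to M06-2X/6-31G(d)//B3LYP-D3(BJ)/def2-SVP, in electronic energy in the gas phase, raises the barrier, counted from the reactant at its lowest located minimum, by 4.9 kcal/mol. For the second set on these structures, going from B3LYP-D3(BJ)/def2-SVP to M06-2X/6-311+G(d,p)//B3LYP-D3(BJ)/def2-SVP, in electronic energy in the gas phase, raises the barrier, counted from the reactant at its lowest located minimum, by 5.4 kcal/mol.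

Now the barriers themselves, starting from the level of the optimisation. The saddle point stands at a 20.6 kcal/mol barrier at B3LYP-D3(BJ)/def2-SVP in the gas phase, in electronic energy, above the reactant at its lowest located minimum. Next comes a 25.5 kcal/mol barrier at M06-2X/6-31G(d)//B3LYP-D3(BJ)/def2-SVP in the gas phase, in electronic energy, above the reactant at its lowest located minimum. Then comes a 26.0 kcal/mol barrier at M06-2X/6-311+G(d,p)//B3LYP-D3(BJ)/def2-SVP in the gas phase, in electronic energy, above the reactant at its lowest located minimum.

That leaves the far end of the step, the allene ester `C=C=C(CC(=O)OC)c1cccc(Cl)c1` set against the starting material `C=C(OC)OCC#Cc1cccc(Cl)c1`. The level of the optimisation gives a reaction energy of -41.1 kcal/mol at B3LYP-D3(BJ)/def2-SVP in the gas phase, in electronic energy, between the reactant and the product, each at its lowest located minimum. Next comes a reaction energy of -38.6 kcal/mol at M06-2X/6-31G(d)//B3LYP-D3(BJ)/def2-SVP in the gas phase, in electronic energy, between the reactant and the product, each at its lowest located minimum. Then comes a reaction energy of -37.9 kcal/mol at M06-2X/6-311+G(d,p)//B3LYP-D3(BJ)/def2-SVP in the gas phase, in electronic energy, between the reactant and the product, each at its lowest located minimum.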